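The part that moves in `[c:4]1(-[c:3]2[cH:7]n(c3[c:2]2cccc3)C)[c:1]([nH]c([nH][c:5]1=O)=O)-[c:6]1c2c(cccc2)n(C)c1`, case A, is the bond C4-C3, which joins a six-membered ring holding two ring nitrogen atoms to the five-membered ring of a methylated indole. Next to the axis of case A, C5 bears a carbonyl oxygen, C1 bears an aryl ring, C7 bears a hydrogen and C2 belongs to a fused ring. The aryl ring on C1 is a second methylated indole, attached through C6, and the hydrogen on C7 is named H7.

The part that moves in `[c:14]1([cH:9]c(-c2c(ccc(c2)Cl)F)nc[c:12]1C)-[n:10]1[c:15](=O)n(c2cnc[cH:11][c:13]12)C`, case B, is the bond N10-C14, which joins the five-membered ring of a fused pair to a pyridine ring. The fused pair is a five-membered ring built on a second pyridine ring, and the hydrogen atoms H11 and H9 sit on the ring edges that meet the axis. Of the four atoms beside the axis of case B, C13 belongs to a fused ring, C15 bears a carbonyl oxygen, C12 bears a methyl group and C9 bears a hydrogen.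

The part that moves in `c1c[c:22](-[c:23]2c(c3[c:19](nc(C)nc3Cl)[n:20]2-[c:17]2[c:24](=[O:21])n(-c3ccccc3)n([c:18]2C)C)-c2ccccc2)ccc1`, case C, is the bond N20-C17, and here both ends lie in five-membered rings. N20 belongs to a pyrrole ring fused to a pyrimidine ring, and C17 belongs to a pyrazolone ring. Around N20-C17 of case C, C19 belongs to a fused ring, C23 bears an aryl ring, C24 bears a carbonyl oxygen and C18 bears a methyl group. The aryl ring on C23 is a phenyl ring attached through C22, and the carbonyl oxygen on C24 is labelled O21.

In each the step is the passage of two linked aromatic rings through a common plane. How do the barriers of these three molecules rank? A neural network potential named OrbMol v2 yielded both energies and geometries. The answer takes each molecule in turn and reads which atoms meet on each edge of the axis.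

At the transition state C1 of case A faces C7 and C5 faces C2. The twist of one ring against the other of case A moves from about 55° through 3° at the saddle to about 80°. On the edge where C1 of case A faces C7, the closest contact at the transition state is C6···H7 at 2.31 Å. A turn about C6-C1 of case A comes with the motion. The scale is gas-phase electronic energy, from the first minimum. The computed path gives a 10.6 kcal/mol barrier for case A. Each barrier comes from one starting conformer only. The end of case A lies at 0.1 kcal/mol against the start, which counts as level.

Case B comes next, with its fused ring and its carbonyl group on the nitrogen side of the axis. In the flat form of case B C13 lines up with C9, and C15 with C12. The twist of one ring against the other of case B moves from about 55° through 3° at the transition state to about 55°. Where C13 of case B passes C9, the nearest approach is H11···H9 at 1.72 Å. The path then passes through a climb of 17.6 kcal/mol to the saddle point for case B. End minus start of case B comes to 0.5 kcal/mol, and the two count as level.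

Case C follows, with a carbonyl group and a phenyl-bearing carbon on the same edge. In the flat form of case C C23 lines up with C24, and C19 with C18. The twist of one ring against the other of case C goes from about 85° before the turn to 8° at the saddle and to about 60° after the turn. Where C23 of case C passes C24, the nearest approach is C22···O21 at 2.60 Å. The last profile contains a climb of 22.9 kcal/mol to the saddle point for case C. The end of case C lies at 0.6 kcal/mol against the start, which counts as level.

The barriers rise in the order case A, case B, case C. Cases A and B each pair a five-membered ring with a six-membered ring at the axis, while case C pairs two five-membered rings. The molecules differ in more than the groups beside the axis. Away from the axis, case A carries a second carbonyl group, case B a phenyl ring bearing chlorine and fluorine, and case C a phenyl ring on a pyrazolone nitrogen. A single transition state was computed for each molecule, and more may exist. Every energy and distance given here belongs to the single path computed for that molecule. The potential aims to copy ωB97M-V with def2-TZVPD.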